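What happens to the bonds in the step `[CH2:5]=[O+:7][O-:4].C[C:9]1=[CH:1]CCC1=O>>C[C@:9]12C(=O)CC[C@H:1]1[CH2:5][O:7][O:4]2`, and how far does its reaction energy shift between two levels of theory, set against the other steps of its class?

In the alkene `C[C:9]1=[CH:1]CCC1=O`, a ketone with a five-membered ring, C9 carries a methyl group and is bound to the carbonyl carbon, while C1 carries one hydrogen and is bound to a ring methylene group; in the carbonyl oxide `[CH2:5]=[O+:7][O-:4]`, C5 is a methylene end bound to O7, the positively charged middle atom, and O4 is the negatively charged terminal oxygen.

The step drawn here, read from left to right, is a 1,3-dipolar cycloaddition of a carbonyl oxide to an alkene.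

The product `C[C@@:9]12[O:4][O:7][CH2:5][C@@H:1]1CCC2=O` holds two new bonds, C5-C1 and O4-C9. C5-O7 drops to a single bond, and C1-C9 drops to a single bond. The formal charges on O7 and O4 are gone. A new five-membered ring closes through C1, C5, O7, O4 and C9, and it shares C1-C9 with the ring of the ketone. C9 is now bound to the methyl carbon, the carbonyl carbon, C1 and O4; C1 is bound to its hydrogen, a ring methylene carbon, C9 and C5. Both are drawn as stereocentres.

The energies are electronic, in the gas phase; reaction energies are differences between the separate, relaxed molecules of the two sides; the geometries come from B3LYP-D3(BJ)/def2-SVP and stay the same at both levels. The reaction energy of this step is -54.1 kcal/mol at B3LYP/def2-SVP, -60.0 kcal/mol at B3LYP-D3(BJ)/def2-SVP: the reaction energy shifts by -5.9 kcal/mol. Over 241 counted steps of this class, the median shift is -5.2 kcal/mol and eight of ten fall between -6.5 kcal/mol and -4.5 kcal/mol; this step, one of those counted, lies inside that span. As to a further step of the class, its reaction energy at B3LYP/def2-SVP less 5.2 kcal/mol stands for the one at B3LYP-D3(BJ)/def2-SVP, usually to within 1.3 kcal/mol, as far as that span reaches from the median; the margin is on the shift between the two levels alone, not on how accurate either level is. This step by the rule: -54.1 kcal/mol less 5.2 kcal/mol comes to -59.3 kcal/mol; the value computed at B3LYP-D3(BJ)/def2-SVP is -60.0 kcal/mol, 0.7 kcal/mol away, inside the margin.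

How often such an estimate holds was counted on some computed cases of the class; for further cases it may hold less often.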